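`O[O-:6].c1ccc([CH2:8][F:5])cc1`

Two bonds change in this step: O6-C8 forms and C8-F5 breaks. The whole reaction is `O[O-:6].c1ccc([CH2:8][F:5])cc1>>O[O:6][CH2:8]c1ccccc1.[F-:5]`.

What do the drawn structures say? O6 is the anionic oxygen of `[O-:6]O`, and it carries the negative charge at the start. C8 is the methylene carbon of `[F:5][CH2:8]c1ccccc1`, joined to the phenyl ring on one side and to F5 on the other. In the products C8 is bonded to O6 in `OOCc1ccccc1`, and the charge has passed to F5, which leaves as `[F-]`.

How high is the saddle point between these two sides? A barrier is a difference, and the convention comes before any value: the level is ωB97M-V/def2-TZVP//B3LYP-D3(BJ)/ma-def2-SVP (with p functions on hydrogen) in a conductor-like polarizable continuum model of acetonitrile and the energies are given in electronic energy, unless something else is named; a barrier is counted from the separated molecules; the geometries were optimised in that medium too. With that convention the saddle point stands at a barrier of 10.6 kcal/mol in electronic energy above the separated molecules at ωB97M-V/def2-TZVP//B3LYP-D3(BJ)/ma-def2-SVP (with p functions on hydrogen) in a conductor-like polarizable continuum model of acetonitrile.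

From where else can the count start, given that two molecules have to meet on the way to the saddle point? With the other starting point, the same saddle point has a barrier of 14.3 kcal/mol in electronic energy above the complex of the two partners at ωB97M-V/def2-TZVP//B3LYP-D3(BJ)/ma-def2-SVP (with p functions on hydrogen) in a conductor-like polarizable continuum model of acetonitrile.

How far apart do the two zeros lie at the level of the geometries? There, counted from the complex of the two partners the barrier in electronic energy at B3LYP-D3(BJ)/ma-def2-SVP (with p functions on hydrogen) in a conductor-like polarizable continuum model of acetonitrile is 2.8 kcal/mol higher than counted from the separated molecules. Keep basis-set superposition in mind: with a double-zeta basis, partners that sit close use each other's basis functions, so the complex and the saddle point both come out a few kcal/mol too low relative to the separated molecules.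

What do other levels make of the same structures? Side by side, keeping the structures of the saddle point and of the minima on both sides as B3LYP-D3(BJ)/ma-def2-SVP (with p functions on hydrogen) gave them, the barrier in electronic energy above the separated molecules in a conductor-like polarizable continuum model of acetonitrile is 9.4 kcal/mol at B3LYP-D3(BJ)/ma-def2-SVP (with p functions on hydrogen), 9.2 kcal/mol at PBE0-D3(BJ)/def2-TZVP, 12.2 kcal/mol at ωB97X-D/def2-TZVP and 10.6 kcal/mol at ωB97M-V/def2-TZVP.

What does the medium do to the climb? For the medium of the geometries, going from the gas phase to a conductor-like polarizable continuum model of acetonitrile at B3LYP-D3(BJ)/ma-def2-SVP (with p functions on hydrogen), both on the geometries optimised in a conductor-like polarizable continuum model of acetonitrile, in electronic energy, raises the barrier, counted from the separated molecules, by 22.0 kcal/mol. For the second continuum, going from the gas phase to a conductor-like polarizable continuum model of dichloromethane at B3LYP-D3(BJ)/ma-def2-SVP (with p functions on hydrogen), both on the geometries optimised in a conductor-like polarizable continuum model of acetonitrile, in electronic energy, raises the barrier, counted from the separated molecules, by 20.3 kcal/mol. For the third, going from the gas phase to a conductor-like polarizable continuum model of water at B3LYP-D3(BJ)/ma-def2-SVP (with p functions on hydrogen), both on the geometries optimised in a conductor-like polarizable continuum model of acetonitrile, in electronic energy, raises the barrier, counted from the separated molecules, by 22.3 kcal/mol.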